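`CC[C@@H:9]([CH:8]=[CH2:1])[O:7][C:4](N(C)C)=[CH2:5]`

Six atoms carry every change in this step: C1, C8, C9, O7, C4 and C5. In the reactant `CC[C@@H:9]([CH:8]=[CH2:1])[O:7][C:4](N(C)C)=[CH2:5]` they form an open chain, with C9 bonded to O7, O7 to C4, and a methylene end at either side, C1 and C5. To reach the amide `CC/[CH:9]=[CH:8]\[CH2:1][CH2:5][C:4](N(C)C)=[O:7]`, C5-C1 forms and O7-C9 breaks. C4-O7 rises to a double bond, and so does C9-C8. C5-C4 drops to a single bond, as does C8-C1. At the saddle point the reacting atoms form a ring of six atoms, a chair. That saddle point, and the minima on both sides of it, were optimised at B3LYP-D3(BJ)/def2-SVP in the gas phase; every other level named below is a single point on those structures.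

What has to be fixed before any height is quoted? The convention: energies are given in electronic energy at B3LYP-D3(BJ)/def2-SVP in the gas phase, unless something else is named, and a barrier is counted from the reactant at its lowest located minimum.

How does the answer depend on the level that is asked? Start by leaving out the dispersion correction: at B3LYP-D3(BJ)/def2-SVP, in electronic energy, the D3(BJ) dispersion term lowers the barrier, counted from the reactant at its lowest located minimum, by 3.6 kcal/mol. What does a second basis set do with the same uncorrected method? Here going from B3LYP-D3(BJ)/def2-SVP to B3LYP/6-31G(d)//B3LYP-D3(BJ)/def2-SVP, in electronic energy in the gas phase, raises the barrier, counted from the reactant at its lowest located minimum, by 2.1 kcal/mol. What of another method with that basis set? In that case going from B3LYP-D3(BJ)/def2-SVP to M06-2X/6-31G(d)//B3LYP-D3(BJ)/def2-SVP, in electronic energy in the gas phase, raises the barrier, counted from the reactant at its lowest located minimum, by 5.7 kcal/mol. And with its other basis set? Now going from B3LYP-D3(BJ)/def2-SVP to M06-2X/def2-TZVP//B3LYP-D3(BJ)/def2-SVP, in electronic energy in the gas phase, raises the barrier, counted from the reactant at its lowest located minimum, by 6.6 kcal/mol. One level remains to be asked, and going from B3LYP-D3(BJ)/def2-SVP to ωB97X-D/def2-SVP//B3LYP-D3(BJ)/def2-SVP, in electronic energy in the gas phase, raises the barrier, counted from the reactant at its lowest located minimum, by 6.1 kcal/mol.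

With the shifts told, how high does the saddle point stand at each level? For the chair, keeping the structures of the saddle point and of the minima on both sides as B3LYP-D3(BJ)/def2-SVP gave them, the barrier in electronic energy above the reactant at its lowest located minimum in the gas phase is 21.8 kcal/mol at B3LYP-D3(BJ)/def2-SVP, 24.0 kcal/mol at B3LYP/6-31G(d), 25.5 kcal/mol at B3LYP/def2-SVP, 27.5 kcal/mol at M06-2X/6-31G(d), 28.4 kcal/mol at M06-2X/def2-TZVP and 28.0 kcal/mol at ωB97X-D/def2-SVP.

What does the step give back once the amide has formed? At the geometry's own level the calculation finds a reaction energy in electronic energy between the separate, relaxed molecules of the two sides at B3LYP-D3(BJ)/def2-SVP in the gas phase that comes to -33.2 kcal/mol. For the second level asked above, the same question is answered by a reaction energy in electronic energy between the separate, relaxed molecules of the two sides at B3LYP/6-31G(d)//B3LYP-D3(BJ)/def2-SVP in the gas phase that comes to -34.1 kcal/mol. Then comes a reaction energy in electronic energy between the separate, relaxed molecules of the two sides at M06-2X/6-31G(d)//B3LYP-D3(BJ)/def2-SVP in the gas phase that comes to -31.9 kcal/mol. Its companion has a reaction energy in electronic energy between the separate, relaxed molecules of the two sides at M06-2X/def2-TZVP//B3LYP-D3(BJ)/def2-SVP in the gas phase that comes to -30.2 kcal/mol. The remaining level yields a reaction energy in electronic energy between the separate, relaxed molecules of the two sides at ωB97X-D/def2-SVP//B3LYP-D3(BJ)/def2-SVP in the gas phase that comes to -34.8 kcal/mol.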